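Two bonds have to be made in `F[C:1]F.FC(F)[C:6]1=[CH:8]CCCC1>>FC(F)[C@:6]12CCCC[C@H:8]1[C:1]2(F)F`, C1-C6 and C1-C8, and C6-C8 drops to a single bond. As drawn, from left to right, this step is an addition of a singlet carbene to an alkene (cyclopropanation). One reactant is difluorocarbene, `F[C:1]F`, whose carbon C1 bears two fluorine atoms and has no other neighbour. The other reactant, `FC(F)[C:6]1=[CH:8]CCCC1`, is a six-membered carbocycle with one double bond in the ring. That double bond joins C6 and C8. C6 carries a difluoromethyl group beside its ring neighbours, and C8 carries one hydrogen. The remaining ring atoms are four methylene groups. The product, `FC(F)[C@:6]12CCCC[C@H:8]1[C:1]2(F)F`, is a single molecule with two rings, a three-membered ring and a six-membered ring that share one edge. The three-membered ring consists of C1, C6 and C8, and the shared edge is C6-C8. No bond of either reactant is gone on the product side. In the product C1 has two fluorine atoms and two carbon neighbours, C6 and C8. C6 has four carbon neighbours: C1, C8, the difluoromethyl carbon and a ring methylene carbon. C8 has three carbon neighbours and one hydrogen. The product is drawn with a defined configuration at C6 and at C8. Reaction energies are differences between the separate, relaxed molecules of the two sides; the two levels differ in how the energy is computed, not in the structures: the geometries are those of B3LYP-D3(BJ)/def2-SVP; all energies are electronic energies in the gas phase. From B3LYP-D3(BJ)/def2-SVP to ωB97M-V/def2-TZVP this step's reaction energy goes from -53.7 kcal/mol to -47.5 kcal/mol; the shift is +6.2 kcal/mol. Within the class, over 134 counted steps, the shift has its median at +5.1 kcal/mol; +3.1 kcal/mol to +5.7 kcal/mol holds eight of ten; this step is among those counted and lies over that span. For a further step in this class, add 5.1 kcal/mol to the value at B3LYP-D3(BJ)/def2-SVP, and the result estimates that step's reaction energy at ωB97M-V/def2-TZVP, allowing 2.0 kcal/mol, as far as that span reaches from the median; the margin tells how well the one level can stand in for the other in this class, not how accurate either is. For this step the rule yields -53.7 kcal/mol plus 5.1 kcal/mol, that is -48.6 kcal/mol, against -47.5 kcal/mol at ωB97M-V/def2-TZVP; the difference, 1.1 kcal/mol, is inside the margin; a step beyond the span's end nearer the median can still lie inside the margin, which is the span's longer side.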